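`CO[C:2]([CH:4]=[CH2:9])=[CH2:1].O=C1C[C:8](=[CH2:3])C(=O)O1`

The ring to watch holds six reacting atoms at the saddle point, C1, C2, C4, C9, C3 and C8, and it belongs to this reaction: `CO[C:2]([CH:4]=[CH2:9])=[CH2:1].O=C1C[C:8](=[CH2:3])C(=O)O1>>CO[C:2]1=[CH:4][CH2:9][CH2:3][C@@:8]2(CC(=O)OC2=O)[CH2:1]1`.

As drawn, from left to right, this step is a Diels-Alder reaction.

What can the drawing alone tell a sceptic? On the left, C2 carries the methoxy group and stands in the chain C1, C2, C4, C9. C8 carries C3 as a methylene end and belongs to a five-membered ring with two carbonyl groups. Two bonds form, C9-C3 and C1-C8. C4-C2 rises to a double bond. C9-C4 drops to a single bond, C2-C1 drops to a single bond, and C3-C8 drops to a single bond. In the product C8 stands in two rings, the new six-membered one and the five-membered one it came with.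

The drawing gives no energy, and any barrier for this step raises one demand: at which level? The saddle point and the minima on both sides were optimised at B3LYP-D3(BJ)/def2-SVP, and every other level below is a single point on those geometries. What does each of those levels do to the barrier? What are the barriers themselves? And what separates the two sides of the reaction?

Barriers are counted from the separated molecules; unless something else is named they are given in electronic energy, in the gas phase, at B3LYP-D3(BJ)/def2-SVP.

What does the dispersion term do at the geometry's own level? At B3LYP-D3(BJ)/def2-SVP, in electronic energy, the D3(BJ) dispersion term lowers the barrier, counted from the separated molecules, by 11.0 kcal/mol. Now take another functional with another basis set: set against B3LYP-D3(BJ)/def2-SVP, M06-2X/6-31G(d)//B3LYP-D3(BJ)/def2-SVP raises the barrier, counted from the separated molecules, by 3.1 kcal/mol, both in electronic energy in the gas phase. With the basis set of the geometry's own level and a different functional, set against B3LYP-D3(BJ)/def2-SVP, PBE0-D3(BJ)/def2-SVP//B3LYP-D3(BJ)/def2-SVP lowers the barrier, counted from the separated molecules, by 2.0 kcal/mol, both in electronic energy in the gas phase. What is left is one further functional with two basis sets. For the first of these, set against B3LYP-D3(BJ)/def2-SVP, ωB97X-D/6-311+G(d,p)//B3LYP-D3(BJ)/def2-SVP raises the barrier, counted from the separated molecules, by 6.4 kcal/mol, both in electronic energy in the gas phase. For the second, set against B3LYP-D3(BJ)/def2-SVP, ωB97X-D/def2-TZVP//B3LYP-D3(BJ)/def2-SVP raises the barrier, counted from the separated molecules, by 8.3 kcal/mol, both in electronic energy in the gas phase.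

How high, then, does the barrier stand at each level? With the saddle point and the minima on both sides kept as optimised at B3LYP-D3(BJ)/def2-SVP, the barrier in electronic energy above the separated molecules in the gas phase comes to 9.5 kcal/mol at B3LYP-D3(BJ)/def2-SVP, 20.5 kcal/mol at B3LYP/def2-SVP, 12.6 kcal/mol at M06-2X/6-31G(d), 7.5 kcal/mol at PBE0-D3(BJ)/def2-SVP, 15.9 kcal/mol at ωB97X-D/6-311+G(d,p) and 17.8 kcal/mol at ωB97X-D/def2-TZVP.

One question remains: what lies between the separate molecules of the two sides? Starting again from the geometry's own level, the calculation arrives at a reaction energy of -46.9 kcal/mol in electronic energy between the separate, relaxed molecules of the two sides at B3LYP-D3(BJ)/def2-SVP in the gas phase. Next in the same order comes a reaction energy of -38.0 kcal/mol in electronic energy between the separate, relaxed molecules of the two sides at B3LYP/def2-SVP//B3LYP-D3(BJ)/def2-SVP in the gas phase. The following name brings a reaction energy of -52.4 kcal/mol in electronic energy between the separate, relaxed molecules of the two sides at M06-2X/6-31G(d)//B3LYP-D3(BJ)/def2-SVP in the gas phase, and the one behind it a reaction energy of -57.3 kcal/mol in electronic energy between the separate, relaxed molecules of the two sides at PBE0-D3(BJ)/def2-SVP//B3LYP-D3(BJ)/def2-SVP in the gas phase. For the remaining pair the calculation has a reaction energy of -49.9 kcal/mol in electronic energy between the separate, relaxed molecules of the two sides at ωB97X-D/6-311+G(d,p)//B3LYP-D3(BJ)/def2-SVP in the gas phase and a reaction energy of -47.7 kcal/mol in electronic energy between the separate, relaxed molecules of the two sides at ωB97X-D/def2-TZVP//B3LYP-D3(BJ)/def2-SVP in the gas phase.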